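Student: What can I work out from the drawn structures of this step, and what does the calculation add?

Tutor: Begin with the drawing: `c1cccc(NC(=O)/[CH:2]=[CH:9]/c2ccccc2O)c1.[CH:7]1[CH:5]=[CH:3]C[CH:1]=1.c1c(cc(C(F)(F)F)cc1C(F)(F)F)NC(Nc1cc(C(F)(F)F)cc(c1)C(F)(F)F)=S>>O=C([C@@H:2]1[C@@H:9](c2c(cccc2)O)[C@H:1]2[CH:7]=[CH:5][C@@H:3]1C2)Nc1ccccc1.N(c1cc(C(F)(F)F)cc(c1)C(F)(F)F)C(=S)Nc1cc(C(F)(F)F)cc(c1)C(F)(F)F`

Read the left side carefully. In the substrate, C2 and C9 share a double bond; C2 bears the amide carbonyl group and C9 bears the ortho-hydroxyphenyl ring. In the cyclopentadiene, C1 and C7 share a double bond, C5 and C3 share another, and a methylene group joins C1 to C3. The diaryl thiourea is drawn the same on both sides. Now compare the right side. Two bonds form, C9-C1 and C2-C3. C2-C9, C1-C7 and C5-C3 each drop to a single bond, while C7-C5 becomes a double bond.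

As drawn, the step is a Diels-Alder reaction of an unsaturated carbonyl compound with a thiourea beside it.

The forecaster was given the structures, the bonds that change, the method and what was asked, but no number. The forecaster assumed that the diaryl thiourea would bind to the amide carbonyl oxygen and stay unchanged. That binding should make C9 the more electrophilic end of the alkene, so C9-C1 should be the shorter new bond at the transition state. The forecaster expected the ortho-hydroxyphenyl group on C9 to weaken that bias. The forecaster judged that the carbonyl would control the direction only moderately. The forecaster pictured a clear difference between the two lengths. For the barrier, the forecaster judged that the reactive diene would ease the climb and that the substrate would hinder it as a poor partner. The binding of the diaryl thiourea should also ease the climb.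

Now to the calculation. Both energies and geometries are those of OrbMol v2, a neural network potential. The potential approximates ωB97M-V/def2-TZVPD. A small network trained on related steps at the potential's target DFT level corrected geometries and energies alike. Gas-phase electronic energy is meant, counted from the path's first minimum; at the start of the path the molecules lie together as a single complex.

How do the two sides compare? The step comes with a -16.1 kcal/mol reaction energy from start to end of the path, the products lying together as one complex. The climb comes out as a 21.9 kcal/mol barrier. The blind forecast of 21.0 kcal/mol for the barrier was 0.9 kcal/mol too low. A single arrangement and conformer of the partners was followed, and a lower one is not ruled out.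

Next, look at the bonds themselves. Wiberg bond orders stem from GFN2-xTB. The two new bonds show C9-C1 with a bond order of 0.36 in the transition state and C2-C3 with a bond order of 0.31. The four diene carbons have C1-C7 with a bond order of 1.42, C7-C5 with a bond order of 1.42 and C5-C3 with a bond order of 1.45. The alkene of the substrate carries C2-C9 with a bond order of 1.40.

For the lengths, a useful reference is C9-C1 at 1.57 Å at the path's end, with a C2-C3 separation of 1.57 Å at the path's product end. The computed saddle point shows C9-C1 at 2.14 Å. The guess of 2.12 Å for C9-C1 was 0.02 Å too short. The other new bond appears as C2-C3 at 2.22 Å at the saddle. On this distance, the guess of 2.38 Å for C2-C3 ended up 0.16 Å too long. A hydrogen bond that is not drawn joins a hydrogen on nitrogen of the diaryl thiourea to a carbonyl oxygen at all three points. The drawing leaves out a hydrogen bond from another hydrogen on nitrogen of the diaryl thiourea to a carbonyl oxygen, present at all three points. The carbonyl group on the alkene lies away from the diene (exo), and the other approach is not told here.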